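Which bonds have to be made and broken in `C[Si](C)(C)[C:6]1=[CH:2][C@@H:7](C)[O:9]1>>C[Si](C)(C)[C:6](/[CH:2]=[CH:7]/C)=[O:9]`?

O9-C7 has to break, and it is the one link between atoms that goes; no pair of atoms unbonded in the reactant is bonded in the product. The step drawn here, read from left to right, is a four-electron ring opening of a 2H-oxete. The reactant, `C[C@@H:7]1[CH:2]=[C:6]([Si](C)(C)C)[O:9]1`, is a four-membered ring holding one oxygen, with its carbon-carbon double bond inside the ring. The product, `C/[CH:7]=[CH:2]/[C:6](=[O:9])[Si](C)(C)C`, is an open chain: an acylsilane with a carbon-carbon double bond next to its carbonyl group. On the product side, O9-C6 rises to a double bond, C2-C7 rises to a double bond, and C6-C2 drops to a single bond. A trimethylsilyl group stands on C6, a hydrogen on C2, and a methyl group and a hydrogen on C7. C7 is a stereocentre in the reactant. In the product that stereocentre is gone, and the new double bond is drawn trans, with the methyl group and C6 on opposite sides.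

A single level serves throughout, B3LYP-D3(BJ)/def2-SVP in the gas phase, for geometries and harmonic frequencies too; in this class one molecule becomes another; both reaction energies are differences between the reactant and the product, each at its lowest located minimum, product side less reactant side. The correction of this step is -0.6 kcal/mol: its reaction energy is -22.8 kcal/mol in electronic energy and -23.4 kcal/mol with zero-point energy. With the count of molecules unchanged no vibration is won from free motion or lost to it; each vibration holds zero-point energy even at absolute zero, and the correction comes from how stiff the vibrations are on either side. Over all 14,077 computed steps in which one molecule becomes another, whatever their class, none larger than 26 non-hydrogen atoms, 0.0 kcal/mol is the median correction, and from -0.9 kcal/mol to +1.8 kcal/mol lie four in five; a step of an unknown class can go by its electronic reaction energy alone, give or take 1.8 kcal/mol. Narrowed to this class (319 counted steps) the median correction is -0.5 kcal/mol and four in five fall between -0.9 kcal/mol and -0.2 kcal/mol; this step lies inside that range. With the class known, take 0.5 kcal/mol off a further step's electronic reaction energy to get the one with zero-point energy, with a margin of 0.4 kcal/mol (how far that range reaches from its median); such a margin covers the correction alone and says nothing of how accurate either reaction energy is. Worked on this step, the rule by the count of molecules keeps -22.8 kcal/mol; computed: -23.4 kcal/mol; 0.6 kcal/mol apart, inside the count's margin of 1.8 kcal/mol. The class's rule, worked likewise: -22.8 kcal/mol less 0.5 kcal/mol gives -23.3 kcal/mol, 0.1 kcal/mol from the computed -23.4 kcal/mol, inside the class's margin of 0.4 kcal/mol; on this step the class's rule is the closer of the two.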